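Student: Which bonds change when this open chain closes to a ring, and what barrier does the calculation find for it?

Tutor: Start with the groups in the drawing: `CO[C:4](=[O:6])[N-:1][N+:8]#[C:7]c1cccc(Cl)c1>>CO[c:4]1[o:6][c:7](-c2cccc(Cl)c2)[n:8][n:1]1`. As drawn, from left to right, this step is a ring closure of an N-acyl nitrile imine to a 1,3,4-oxadiazole. The ring closes through the carbonyl oxygen of the alkoxycarbonyl group on nitrogen, not through that group's alkoxy oxygen.

Take the reactant from its aryl end. C7 carries a phenyl ring with a chlorine in the meta position, and C7 is triply bonded to N8, which bears a formal positive charge. N8 is joined to N1, which bears a formal negative charge. N1 is joined to C4, the carbonyl carbon, and C4 holds the methoxy group and the double bond to O6. O6 and C7 are the two ends of this five-atom chain. The one bond drawn as new is C7-O6, and it closes a five-membered ring. In the product, C4-O6 drops to a single bond and N1-C4 rises to a double bond. C7-N8 goes from the triple bond of the reactant to a double bond in the product. The product carries no formal charges as drawn.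

No structure was relaxed in a solvent model: each such model acts on the gas-phase geometries as they are; barriers are told in electronic energy, at B3LYP-D3(BJ)/def2-SVP; every barrier is taken from the reactant at its lowest located minimum. From the gas phase to a conductor-like polarizable continuum model of acetonitrile this step's barrier goes from 11.3 kcal/mol to 13.3 kcal/mol, and the shift is +2.0 kcal/mol. Looking at all 134 counted steps of this class, the median of the shifts is +1.5 kcal/mol, and +0.6 kcal/mol to +1.9 kcal/mol is the span of eight in ten; this step is one of the counted; it lies above that span. Should a further step of the class come up, the class's rule gives that step's barrier in the conductor-like model of acetonitrile as the one in the gas phase plus 1.5 kcal/mol, the margin being 0.9 kcal/mol, the farthest that the span runs from its median; what the margin covers is the shift's spread among the counted steps, not a model's error; more than half of the median shift is margin here (0.9 kcal/mol of 1.5 kcal/mol): the direction carries to a further step, the size much less so. Worked through for this step, 11.3 kcal/mol plus 1.5 kcal/mol equals 12.8 kcal/mol; the barrier computed in the conductor-like model of acetonitrile is 13.3 kcal/mol; the two lie 0.5 kcal/mol apart, inside the margin; with nothing added the gap would be 2.0 kcal/mol; a step past the span's end nearer the median may still be inside the margin, which goes by the longer side.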